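What does each molecule bring to this step, and which bonds are new once the two have joined?

The groups at the reacting atoms can be read straight off the drawing: `COC(=O)C[C:8]#[N+:3][S-:4].C1C[C:7](=[O:9])CCO1>>COC(=O)C[C:8]1=[N:3][S:4][O:9][C:7]12CCOCC2`. On the left stands a chain that ends in three atoms, C8, N3 and S4. C8 is joined to N3 by a triple bond, and N3 to S4 by a single bond; N3 bears a formal positive charge and S4 a formal negative one. The remaining bond of C8 goes to a methylene group, and that methylene carries a methyl ester group. The second molecule is a six-membered ring with one ring oxygen and one carbonyl group, whose carbon is C7 and whose oxygen is O9. On each side of C7 stands a ring methylene group, and a further methylene on each side leads on to the ring oxygen.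

The step drawn here, read from left to right, is a 1,3-dipolar cycloaddition of a nitrile sulfide to a carbonyl group. This way round is one of two ways in which these two partners could add; calculation alone does not settle which way such partners take in an experiment.

The right-hand side is a single molecule, `COC(=O)C[C:8]1=[N:3][S:4][O:9][C:7]12CCOCC2`. Two bonds are new in it. C8-C7 forms between the end carbon of the chain and the carbonyl carbon, and S4-O9 forms between the sulfur at the other end and the carbonyl oxygen. These close a five-membered ring of C8, N3, S4, O9 and C7. C7-O9 drops to a single bond, and the carbonyl double bond is gone. C8-N3, triple on the left, is drawn double on the right. Neither N3 nor S4 carries a formal charge in the product. C7 has four single bonds, to C8, O9 and two ring methylene carbons, and it is the one atom shared by the five-membered ring and the six-membered ring.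

The two levels differ in how the energy is computed, not in the structures: the geometries are those of B3LYP-D3(BJ)/def2-SVP; electronic energies in the gas phase are used throughout; a reaction energy is the difference between the separate, relaxed molecules of the two sides. This step's reaction energy is -17.6 kcal/mol at B3LYP-D3(BJ)/def2-SVP and -27.8 kcal/mol at ωB97M-V/def2-TZVP: the reaction energy shifts by -10.2 kcal/mol. Among the 67 steps counted for this class, the median shift is -8.3 kcal/mol and eight of ten fall between -10.0 kcal/mol and -6.8 kcal/mol; not among those counted, this step lies under that span. With a further step of this class in hand, take 8.3 kcal/mol off the value at B3LYP-D3(BJ)/def2-SVP, and the result estimates that step's reaction energy at ωB97M-V/def2-TZVP, allowing 1.7 kcal/mol, as far as that span reaches from the median; it is the shift's spread that the margin measures: how near either level comes to the true value is another matter. On this step: -17.6 kcal/mol less 8.3 kcal/mol gives -25.9 kcal/mol; the value computed at ωB97M-V/def2-TZVP is -27.8 kcal/mol; the two values lie 1.9 kcal/mol apart, outside the margin; if the 8.3 kcal/mol is left out, the gap comes to 10.2 kcal/mol.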